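A: Start from the drawing: `C[CH2:5][C@@H:2](CC(F)(F)F)[N+:3](C)(C)[O-:4]>>C/[CH:5]=[CH:2]/CC(F)(F)F.C[N:3](C)[OH:4]`. C2 carries N3, C5 and a methylene, and that methylene ends in the trifluoromethyl group. N3 carries two methyl groups and O4, with a formal plus on N3 and a formal minus on O4. C5 carries a methyl group and H5, the hydrogen that moves.

B: And the other member?

A: Its reactant is `C[CH2:5][C@@H:2](CCC#N)[N+:3](C)(C)[O-:4]`. The methylene on C2 bears a cyanomethyl group in place of the trifluoromethyl group. Two methylene carbons stand between C2 and the cyano group; one stands between C2 and the trifluoromethyl group. Neither group sits on an atom that gains or loses a bond.

B: What must change in the drawing?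

A: O4 takes H5 from C5. H5-O4 forms, H5-C5 breaks, C2-N3 breaks, and C5-C2 rises to a double bond. The second product, `CN(C)O`, is common to both members.

B: What would one expect from the structures alone?

A: The forecaster reasoned that C2 would develop a deficit of electron density at the transition state. A withdrawing group near C2 would then disfavour that transition state relative to the reactant. The forecaster judged that the trifluoromethyl group would reach C2 effectively, and that the extra methylene would weaken the pull of the cyano group. The forecaster expected the cyanomethyl member to have the lower barrier, and it guessed a size for the gap. Unless something else is named, an energy here is an electronic energy at ωB97M-V/def2-TZVP on geometries from B3LYP-D3(BJ)/def2-SVP in the gas phase and a barrier is counted from the reactant at its lowest located minimum. On the order of the two members, the blind forecast that the cyanomethyl member would have the lower barrier does not hold: the barrier in electronic energy above the reactant at its lowest located minimum at ωB97M-V/def2-TZVP//B3LYP-D3(BJ)/def2-SVP in the gas phase for the cyanomethyl member, 28.1 kcal/mol, is higher than that for the trifluoromethyl member, 26.7 kcal/mol. The blind forecast of 1.5 kcal/mol for the gap by which the cyanomethyl member would lie below the other, both barriers taken in electronic energy above the reactant at its lowest located minimum at ωB97M-V/def2-TZVP//B3LYP-D3(BJ)/def2-SVP in the gas phase, came out 2.9 kcal/mol too large.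

B: And the difference itself, read from one member to the other?

A: The barrier in electronic energy above the reactant at its lowest located minimum at ωB97M-V/def2-TZVP//B3LYP-D3(BJ)/def2-SVP in the gas phase of the cyanomethyl member lies 1.4 kcal/mol above that of the trifluoromethyl member.

B: Now the transition states. What do charge and bond order mean from here on?

A: The charges are IAO charges and the bond orders are of Wiberg's kind, in the IAO basis, at B3LYP-D3(BJ)/def2-SVP.

B: With the change nearest C2, how do C2-N3 and the atoms around it compare across the members?

A: The two members are about the same in the H5-O4 distance, the H5-C5 distance, the C2-N3 distance, the charge on H5, the charge on C5, the charge on C2, the charge on N3 and the charge on O4, all at the transition state.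

B: Then the hydrogen. Which of H5-C5 and H5-O4 is further along in each member?

A: H5-C5 and H5-O4 are about equally far along at the transition state of the trifluoromethyl member. H5-C5 and H5-O4 are about equally far along at the transition state of the cyanomethyl member.

B: Where on the path does the saddle point sit?

A: The transition state is central in both members.

B: And where does the step end?

A: The reaction energy in electronic energy between the separate, relaxed molecules of the two sides at ωB97M-V/def2-TZVP//B3LYP-D3(BJ)/def2-SVP in the gas phase for the cyanomethyl member, 4.9 kcal/mol, is higher than that for the trifluoromethyl member, 2.6 kcal/mol.

B: Last, what do the two barriers look like on the geometry's own level?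

A: The barrier in electronic energy above the reactant at its lowest located minimum at B3LYP-D3(BJ)/def2-SVP in the gas phase for the trifluoromethyl member, 17.3 kcal/mol, and that for the cyanomethyl member, 18.1 kcal/mol, are about the same.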